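`[CH2:3]=[NH+:9][CH2-:7].CC(C)/[CH:6]=[CH:4]/C>>CC(C)[C@H:6]1[CH2:7][NH:9][CH2:3][C@@H:4]1C`

`[CH2:3]=[NH+:9][CH2-:7].CO/[CH:6]=[CH:4]/C>>CO[C@H:6]1[CH2:7][NH:9][CH2:3][C@@H:4]1C`

One class holds both reactions shown: taken from left to right as drawn, either one is a 1,3-dipolar cycloaddition of an azomethine ylide to an alkene.

Same in the isopropyl member and the methoxy member: the left-hand side holds two molecules. One is the ylide `[CH2:3]=[NH+:9][CH2-:7]`, a three-atom chain C3, N9, C7 with a positive formal charge on N9 and a negative one on C7. The other is an alkene with its double bond between C4 and C6 and a methyl on C4. The right-hand side is one molecule, a ring of five atoms, C3, C4, C6, C7 and N9, with no formal charges. New on the right: C3-C4 forms and C7-C6 forms, two bonds that close the ring. Gone are two double bonds: C3-N9 drops to a single bond and C4-C6 drops to a single bond. The changed group is the one on C6: isopropyl in the isopropyl member, methoxy, attached through its oxygen, in the methoxy member. On each side of both reactions it sits on C6 itself, an atom whose bonds change.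

Reactants and products keep the structures optimised at B3LYP-D3(BJ)/def2-SVP, at whichever level their energy is computed; only the level changes; the reaction energies stay electronic and in the gas phase; which member has the lower, that is the more negative, reaction energy is said only for differences above 1.0 kcal/mol; for both members the reaction energy is taken between the separate, relaxed molecules of the two sides, right-hand side less left-hand side.

At B3LYP/def2-SVP, -56.8 kcal/mol is computed as the reaction energy of the isopropyl member, -56.1 kcal/mol as that of the methoxy member: too close to call, the difference being 0.7 kcal/mol.

For the reaction energy at B3LYP-D3(BJ)/def2-SVP the calculation returns -64.9 kcal/mol for the isopropyl member and -62.5 kcal/mol for the methoxy member, so that the isopropyl member lies 2.4 kcal/mol lower.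

On paper, the methoxy member's reaction forwards and the isopropyl member's backwards add up to an exchange, whose energy is the methoxy member's reaction energy less the isopropyl member's.

From B3LYP/def2-SVP to B3LYP-D3(BJ)/def2-SVP, -8.1 kcal/mol is the shift of the isopropyl member's reaction energy and -6.4 kcal/mol that of the methoxy member's: the difference goes from +0.7 kcal/mol to +2.4 kcal/mol, a change of 1.7 kcal/mol.

From 487 reactions of this class 603 pairs were formed and counted: the median sizes are 7.7 kcal/mol for the shift of a reaction energy and 0.8 kcal/mol for the change of a difference; in eight pairs out of ten the change stays at 1.4 kcal/mol or less; 487 pairs can be ranked at B3LYP/def2-SVP, and at B3LYP-D3(BJ)/def2-SVP the ranking is unchanged in 442, reversed in 2 and lost, as too close, in 43; this pair was itself counted for the class.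

Given a further pair from this class, no correction is applied: the difference at B3LYP/def2-SVP is taken over at B3LYP-D3(BJ)/def2-SVP, and eight times out of ten that misses by 1.4 kcal/mol or less; the lower member stays the lower in 442 of 487 pairs that can be ranked; one reaction energy alone shifts by 7.7 kcal/mol in the median, at least double the 0.8 kcal/mol of a difference; agreement between the two settings is counted; the accuracy of either level is a separate matter.

This pair: a change of 1.7 kcal/mol in the difference, outside the 1.4 kcal/mol that covers eight pairs in ten; at B3LYP/def2-SVP no lower member can be named, while at B3LYP-D3(BJ)/def2-SVP the isopropyl member lies lower.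

How often such an estimate holds was counted on some computed cases of the class; for further cases it may hold less often.

On the same geometries the more reliable ωB97M-V/def2-TZVP gives reaction energies of -72.1 kcal/mol for the isopropyl member and -70.7 kcal/mol for the methoxy member.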